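`CC(=O)O[C@@:9]1(C)[CH:5]=[CH:8][C:2]1=O`

Take your seats and look at the reactant alone. It is a four-membered ring, and one of its carbons is a carbonyl carbon. Now put the labels on. C2 is that carbonyl carbon. On one side its neighbour in the ring is C9, which carries two groups: a methyl group and the oxygen of an acetate ester. On the other side its neighbour is C8, and C8 is joined by the ring double bond to C5, which closes the ring onto C9. C5 and C8 carry one hydrogen each. So the methyl group and the acetate oxygen sit on the ring carbon bonded to the carbonyl carbon.

Here is the whole step as drawn: `CC(=O)O[C@@:9]1(C)[CH:5]=[CH:8][C:2]1=O>>CC(=O)O/[C:9](C)=[CH:5]/[CH:8]=[C:2]=O`. As drawn, from left to right, this step is an electrocyclic ring opening of a cyclobutenone to a vinylketene.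

Read the two sides against each other, atom by atom. C2-C9 breaks, so the ring is gone and the chain runs open from C9 through C5 and C8 to C2. C5-C9 rises to a double bond. C8-C5 drops to a single bond. C2-C8 rises to a double bond, and C2 keeps its oxygen, so on the right that carbon has two double bonds. C9 keeps both the methyl group and the acetate oxygen. Nothing in the acetate group changes as drawn. What the drawing leaves open for you is where on the path the energy peaks, how high that peak stands, and how far C2-C9 has gone there.

Now fix the terms for the walk. The setting, unless another is named: electronic energy, B3LYP-D3(BJ)/def2-SVP, the gas phase, with a barrier measured from the minimum at the reactant end of the path. The bond orders are of Wiberg's kind, in the IAO basis. Along the path the bonds change in one stage.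

The bond to watch along the path is C2-C9, the one bond drawn as breaking. 26% into the stretch of the path in which the bonds change, the electronic energy at B3LYP-D3(BJ)/def2-SVP in the gas phase stands at 11.7 kcal/mol above the minimum at the reactant end of the path; C2-C9 is 1.78 Å long (bond order 0.75).

Keep your eye on C2 and C9. Where does the transition state lie? The transition state comes at 63% of the stretch of the path in which the bonds change. And how do C2 and C9 stand at that place? 63% into the stretch of the path in which the bonds change, the electronic energy at B3LYP-D3(BJ)/def2-SVP in the gas phase stands at 24.0 kcal/mol above the minimum at the reactant end of the path; C2-C9 is 2.13 Å long (bond order 0.38).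

How high is the barrier, then? The calculation puts it at a 24.0 kcal/mol barrier at B3LYP-D3(BJ)/def2-SVP in the gas phase, in electronic energy, above the minimum at the reactant end of the path. Right beside it stands a 27.9 kcal/mol barrier at ωB97M-V/def2-TZVP//B3LYP-D3(BJ)/def2-SVP in the gas phase, in electronic energy, above the minimum at the reactant end of the path.

How far has the breaking bond come in its own change at that point? At the transition state the breaking bond stands at 61% of its change in bond order; under 40% counts as early and over 60% as late, so it is late; the per cent of the stretch measures something else, the place on the way.

The point at 63% of the stretch of the path in which the bonds change is not the path's end: its energy stands 29.0 kcal/mol above the minimum at the product end of the path. The step as drawn has a reaction energy of -5.0 kcal/mol at B3LYP-D3(BJ)/def2-SVP in the gas phase, in electronic energy, between the minima at the two ends of the path.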